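Student: What happens in this step, `FC(F)(F)[C:6]1=[CH:3][C@H:4](c2ccoc2)[O:8]1>>FC(F)(F)[C:6](/[CH:3]=[CH:4]/c1ccoc1)=[O:8]`, and how high is its barrier?

Tutor: How far has the ring bond between O8 and C4 stretched at the transition state, and what does reaching that point cost? Start with the drawing. The reactant has a four-membered ring of O8, C6, C3 and C4, with a double bond between C6 and C3. C6 carries the trifluoromethyl group, and C4 carries a hydrogen and the furan ring. Now compare the right-hand side. O8-C4 breaks, and the ring is gone. C6-C3 drops to a single bond, whereas C3-C4 and O8-C6 each rise to a double bond.

The step drawn here, read from left to right, is a four-electron ring opening of a 2H-oxete.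

So what do the atoms look like at the saddle point? The calculation has O8-C4 measuring 1.50 Å at the reactant end of the path, then O8-C4 measuring 1.98 Å at the transition state. Bond orders are Wiberg bond orders in the IAO basis and charges are IAO charges, at B3LYP-D3(BJ)/def2-SVP. How far has the breaking bond come? O8-C4 has covered 49% of the way to its product bond order at the transition state. Its bond order there is part of the same picture: the structure has O8-C4 with a bond order of 0.48. Elsewhere in the ring stand O8-C6 with a bond order of 1.31, C3-C4 with a bond order of 1.14 and C6-C3 with a bond order of 1.56.

Which end of the breaking bond takes up charge? One end carries a charge of -0.37 e on O8 at the reactant end of the path, then a charge of -0.44 e on O8 at the transition state. The other end carries a charge of 0.11 e on C4 at the reactant end of the path, then a charge of 0.09 e on C4 at the transition state.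

Where between reactant and product does this structure lie? The transition state is central. Does the path pause anywhere on the way? The path has a single stage.

Now for the cost. What follows is electronic energy at ωB97X-D/def2-TZVP on geometries from B3LYP-D3(BJ)/def2-SVP in the gas phase, with each barrier counted from the minimum at the reactant end of the path, wherever nothing else is named. The ring opening needs an 18.2 kcal/mol barrier at ωB97X-D/def2-TZVP//B3LYP-D3(BJ)/def2-SVP in the gas phase, in electronic energy, above the minimum at the reactant end of the path. And where does the step end? The path closes with a -29.7 kcal/mol reaction energy at ωB97X-D/def2-TZVP//B3LYP-D3(BJ)/def2-SVP in the gas phase, in electronic energy, between the minima at the two ends of the path.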